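A: On seeing `CC[C:8](=[O:5])[CH:9]=O` go to `CC[C-:8]=[O+:5][CH:9]=O`, the forecaster thought of a shift of the formyl group from carbon to oxygen. That much anyone can read from the drawing. C9 is the formyl carbon, C8 is the ketone carbon that carries the ethyl group, and O5 is the ketone oxygen.

B: So which bonds are in play?

A: O5-C9 forms. C8-C9 breaks. In the product as drawn, C8 bears a formal negative charge and keeps two neighbours, and O5 bears a formal positive charge and sits between C8 and C9.

B: And what did the forecaster make of that product?

A: The forecaster pictured it as a carbene centre on C8 next to an oxygen lone pair. It reasoned that the way back to the dicarbonyl should be easy for such a species, so that the forward step would have to pay for a costly product. The forecaster argued that a great deal of bonding would be given up. It thought that the ethyl group would help the divalent carbon only weakly, and that formyl would be a poor migrating group. From all this the forecaster expected a very demanding climb.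

B: What about the geometry at the top?

A: The forecaster reasoned that so costly a step should have a transition state like the product, that is, a late one. It expected C9 to bridge C8 and O5 in a tight triangle. The old bond would be stretched a good way, and the new bond would be close to its final length. The forecaster assumed that the ethyl group and the formyl oxygen would be spectators.

B: Then let us take the calculation item by item. Does the triangle appear?

A: The reacting atoms C8, O5 and C9 form a ring of three atoms at the transition state, and the path runs in one stage.

B: Start with the new bond.

A: The optimised saddle point has O5-C9 measuring 1.56 Å at the transition state, against O5-C9 measuring 1.41 Å at the product end of the path. On that distance, the blind forecast of 1.60 Å for O5-C9 at the transition state came out 0.04 Å too long, which counts as a hit.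

B: And the bond that goes?

A: It starts with C8-C9 measuring 1.54 Å at the reactant end of the path, and the saddle point shows C8-C9 measuring 1.85 Å at the transition state. The forecast of 1.95 Å for C8-C9 came out 0.10 Å too long, which counts as a hit.

B: Lengths are one gauge. How do the bond orders look?

A: A word on definitions: the bond orders are of Wiberg's kind, in the IAO basis and the charges are IAO charges, at B3LYP-D3(BJ)/def2-SVP. The triangle carries a bond order of 0.63 for O5-C9 at the transition state and a bond order of 0.45 for C8-C9. The third edge has a bond order of 1.54 for C8-O5.

B: How far along is each change?

A: O5-C9 has covered 65% of the way to its product bond order, and C8-C9 has covered 53% of the way to its product bond order. On average the two forming and breaking bonds stand at 59% of their change in bond order. As for where the saddle point lies on the path, the blind forecast that the transition state would be late does not hold: this is a central transition state.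

B: Do the charges move?

A: The calculation assigns a charge of 0.33 e on C8 at the reactant end of the path and a charge of 0.11 e on C8 at the transition state. The migrating carbon has a charge of 0.22 e on C9 at the reactant end of the path and a charge of 0.36 e on C9 at the transition state.

B: Now the energies. Under which convention?

A: For everything that comes now, the level is ωB97M-V/def2-TZVP//B3LYP-D3(BJ)/def2-SVP in the gas phase and the energies are given in electronic energy, unless something else is named; a barrier is counted from the minimum at the reactant end of the path. The two ends of the path are separated by a reaction energy in electronic energy between the minima at the two ends of the path at ωB97M-V/def2-TZVP//B3LYP-D3(BJ)/def2-SVP in the gas phase that comes to 48.2 kcal/mol.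

B: And how high is the top?

A: The formyl shift comes with a barrier in electronic energy above the minimum at the reactant end of the path at ωB97M-V/def2-TZVP//B3LYP-D3(BJ)/def2-SVP in the gas phase that comes to 60.6 kcal/mol. Set against that figure, the blind forecast of 65.0 kcal/mol for the barrier in electronic energy above the minimum at the reactant end of the path at ωB97M-V/def2-TZVP//B3LYP-D3(BJ)/def2-SVP in the gas phase came out 4.4 kcal/mol too high.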